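The forecaster could see the structures, the bonds that change, the level and the medium, and no number of the calculation. Everything it had to go on starts from the drawing of the step. The step is `[CH3:9][OH:5].COC(C[C:8](C)=[O:1])OC>>[CH2:9]=[O:5].COC(C[C@@H:8](C)[OH:1])OC`.

The step drawn here, read from left to right, is an uncatalysed transfer of two hydrogens from an alcohol to a carbonyl group.

Partner A is `[CH3:9][OH:5]`, which bears H9, O5, H5 and C9, and partner B is `COC(C[C:8](C)=[O:1])OC`, which bears O1 and C8.

Which bonds are at stake can be read off the drawing. H9-C9 breaks and H9-C8 forms. O5-H5 breaks and H5-O1 forms. C9-O5 rises to a double bond and C8-O1 drops to a single bond. Atoms C9 and O5 end up in the small product, and C8 and O1 stay on the chain that carries the two methoxy groups.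

What barrier should such a step have? The forecaster reasoned that no metal centre, acid or base would polarize either partner. It reasoned that the hydride would have to move between two carbons with poorly matched orbitals. It expected the proton to move in step. The forecaster concluded that both points would add to the barrier.

What should the transition state look like? The forecaster pictured H9 roughly midway between C9 and C8. It expected the step to lie slightly uphill in energy. It reasoned that this would push the saddle a little toward product. H9-C8 should then be marginally shorter than H9-C9. The forecaster judged that the two would stay close, and that the transition state would be central.

Now to the calculation, and to the energies. Here energies are given in electronic energy at ωB97M-V/def2-TZVP//B3LYP-D3(BJ)/def2-SVP in the gas phase, unless something else is named, and a barrier is counted from the separated molecules. Between the two sides of the drawn step stands a 7.7 kcal/mol reaction energy in electronic energy between the separate, relaxed molecules of the two sides at ωB97M-V/def2-TZVP//B3LYP-D3(BJ)/def2-SVP in the gas phase.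

How high is the climb? One figure from the calculation is a barrier of 21.5 kcal/mol in electronic energy above the separated molecules at B3LYP-D3(BJ)/def2-SVP in the gas phase. The figure for the convention of this text is a barrier of 31.6 kcal/mol in electronic energy above the separated molecules at ωB97M-V/def2-TZVP//B3LYP-D3(BJ)/def2-SVP in the gas phase. The blind forecast of 47.0 kcal/mol for the barrier in electronic energy above the separated molecules at ωB97M-V/def2-TZVP//B3LYP-D3(BJ)/def2-SVP in the gas phase lies 15.4 kcal/mol over the calculated value.

Where does the energy of the climb go? The two molecules have to change shape to reach the saddle point. The electronic distortion energy of partner B at B3LYP-D3(BJ)/def2-SVP in the gas phase, 18.8 kcal/mol, is smaller than that of partner A, 51.1 kcal/mol. Against these distortions stands an electronic interaction energy of -48.5 kcal/mol between the two distorted partners at the transition state at B3LYP-D3(BJ)/def2-SVP in the gas phase.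

Where does H9 stand at the saddle point? On the side of the carbon that receives it, the path ends with H9-C8 at 1.11 Å at the product end of the path, and the optimised saddle point has H9-C8 at 1.35 Å at the transition state. The forecast of 1.37 Å for H9-C8 is 0.02 Å longer than the calculated value and counts as a hit.

What of the carbon that gives H9 away? For this bond the calculation has H9-C9 at 1.11 Å at the reactant end of the path and H9-C9 at 1.33 Å at the transition state. The forecast of 1.41 Å for H9-C9 is 0.08 Å longer than the calculated value and counts as a hit.

And the other moving hydrogen? On the oxygen that gives it away, the computed path has O5-H5 at 0.98 Å at the reactant end of the path and then O5-H5 at 1.22 Å at the transition state. On the oxygen that receives it, the path has H5-O1 at 1.16 Å and then H5-O1 at 0.97 Å at the product end of the path.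

What do the two carbons carry in charge? One question about electrons comes before the look of the saddle point, and it needs the convention for charges and bond orders. Here bond orders are Wiberg bond orders in the IAO basis and charges are IAO charges, at B3LYP-D3(BJ)/def2-SVP. The carbon of partner A appears as C9 with a charge of -0.16 e at the reactant end of the path and then C9 with a charge of 0.01 e at the transition state. The carbon of partner B appears as C8 with a charge of 0.41 e at the reactant end of the path and then C8 with a charge of 0.28 e at the transition state.

Last comes the look of the transition state, and for that the bonds have to be read one pair at a time. The bond order of H9-C8 at the transition state, 0.45, and that of H5-O1, 0.47, are about the same. The bond order of O5-H5 at the transition state, 0.40, is smaller than that of H9-C9, 0.48. The two carbon-oxygen bonds stand at a bond order of 1.34 for C9-O5 at the transition state and a bond order of 1.27 for C8-O1.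

How far has each pair come? For the transfer of H9, at the transition state, H9-C9 and H9-C8 are about equally far along. For the transfer of H5, at the transition state, H5-O1 and O5-H5 are about equally far along. Across the two transfers, along the path H5-O1 and H9-C8 change together, and the path runs in one stage. Over all four bonds, the four forming and breaking bonds have made 51% of their change in bond order on average at the transition state. The blind forecast that the transition state would be central holds: the transition state is central.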